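`[BH3-:7][NH3+:5].COc1ccccc1[C:4](C)=[O:1]`

Two bonds have to be made and two broken. H5-N5 breaks and B7-H7 breaks, while H5-O1 forms and H7-C4 forms, and C4-O1 drops to a single bond. On the left stand `[BH3-:7][NH3+:5]` and the ketone `COc1ccccc1[C:4](C)=[O:1]`. The first is drawn with a negative charge on B7 and a positive charge on N5, and each of those two atoms carries three hydrogens. In the ketone, C4 bears a methyl group and a benzene ring, and the ring has a methoxy group on the carbon next to the one joined to C4. Reading across the arrow, H5 travels from N5 to O1, and H7 travels from B7 to C4. That leaves `[BH2:7][NH2:5]`, drawn neutral with two hydrogens on each of B7 and N5, and the alcohol `COc1ccccc1[C@@H:4](C)[OH:1]`, with C4 now a stereocentre.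

The step drawn here, read from left to right, is a transfer of two hydrogens from an amine borane to a carbonyl group.

The saddle point and the minima on both sides were optimised at B3LYP-D3(BJ)/def2-SVP. Every other level here is a single point on those structures. As someone who makes molecules, I have four plain questions. How high does the saddle point lie? Does the answer depend on where the count starts? How much energy separates the two sides of the step? And how far does each figure differ from level to level?

What follows is electronic energy at B3LYP-D3(BJ)/def2-SVP in the gas phase wherever nothing else is named, with each barrier counted from the separated molecules. For these two partners, the calculation finds a barrier of 1.5 kcal/mol in electronic energy above the separated molecules at B3LYP-D3(BJ)/def2-SVP in the gas phase. The path also has a point where the two partners already lie side by side, and from that point the same saddle point shows a barrier of 14.0 kcal/mol in electronic energy above the complex of the two partners at B3LYP-D3(BJ)/def2-SVP in the gas phase. Counted from the complex of the two partners the barrier in electronic energy at B3LYP-D3(BJ)/def2-SVP in the gas phase is 12.5 kcal/mol higher than counted from the separated molecules. Keep basis-set superposition in mind: with a double-zeta basis, partners that sit close use each other's basis functions, so the complex and the saddle point both come out a few kcal/mol too low relative to the separated molecules. Between the two sides of the step, the computed value is a reaction energy of -17.4 kcal/mol in electronic energy between the separate, relaxed molecules of the two sides at B3LYP-D3(BJ)/def2-SVP in the gas phase.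

Now for the single points, taking PBE0-D3(BJ)/def2-TZVP as the next level. The saddle point here carries a barrier of 1.1 kcal/mol in electronic energy above the separated molecules at PBE0-D3(BJ)/def2-TZVP//B3LYP-D3(BJ)/def2-SVP in the gas phase. From the side-by-side partners, the same saddle point has a barrier of 11.8 kcal/mol in electronic energy above the complex of the two partners at PBE0-D3(BJ)/def2-TZVP//B3LYP-D3(BJ)/def2-SVP in the gas phase. In electronic energy in the gas phase, the change from B3LYP-D3(BJ)/def2-SVP to PBE0-D3(BJ)/def2-TZVP//B3LYP-D3(BJ)/def2-SVP moves the barrier, counted from the separated molecules, by 0.4 kcal/mol, which counts as about the same. The two sides of the step now stand apart by a reaction energy of -18.8 kcal/mol in electronic energy between the separate, relaxed molecules of the two sides at PBE0-D3(BJ)/def2-TZVP//B3LYP-D3(BJ)/def2-SVP in the gas phase.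

One single point remains. The saddle point now comes with a barrier of 5.9 kcal/mol in electronic energy above the separated molecules at ωB97X-D/def2-TZVP//B3LYP-D3(BJ)/def2-SVP in the gas phase. In electronic energy in the gas phase, the change from B3LYP-D3(BJ)/def2-SVP to ωB97X-D/def2-TZVP//B3LYP-D3(BJ)/def2-SVP raises the barrier, counted from the separated molecules, by 4.4 kcal/mol. For the step as a whole, the calculation has a reaction energy of -20.0 kcal/mol in electronic energy between the separate, relaxed molecules of the two sides at ωB97X-D/def2-TZVP//B3LYP-D3(BJ)/def2-SVP in the gas phase.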